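The groups next to the metal come first, and the whole step looks like this: `CSc1nc(N)c(C)c([C:1](CCc2ccccc2)=[O:5])n1.[RuH:4]<-1<-2<-3<-4<-5<-6(<-[cH]7[c]1(C)[cH]5[cH]4[c]3(C(C)C)[cH]72)[N](CC[NH2:6]6)S(=O)(C)=O>>CSc1nc(N)c(C)c([C@H:1](CCc2ccccc2)[OH:5])n1.[Ru:4]<-1<-2<-3<-4<-56([N](S(=O)(=O)C)CC[NH:6]6)<-[c]6(C)[cH]5[cH]4[c]3([cH]1[cH]62)C(C)C`. At the start Ru4 carries cymene and a mesylated ethylenediamine. Ru4 also holds the hydride H4, and N6 in that diamine holds H6. The partner is a ketone: C1 is bonded to O5, to a phenylethyl chain and to a diazine ring bearing amino, methyl and methylthio groups. The step is the reduction of a carbonyl group by a ruthenium hydride and the amine bound beside it. By the drawing, C1-H4 and O5-H6 form while Ru4-H4 and N6-H6 break. Behind both geometries and energies stands the neural network potential OrbMol v2. The two molecules make up one complex at the start and at the end.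

The forecaster had the drawing, the kind of step, the method and a note on the starting form, but no number. The forecaster reasoned that the hydridic H4 and the acidic N6-H6 would cross together but unevenly, through a cyclic outer-sphere arrangement, with H4 reaching C1 first. It expected H6 to stay largely on N6 while starting to bond with O5 as charge built there, finishing its transfer only near or after the saddle point. It judged that the electron-poor diazine ring made the carbonyl a good hydride acceptor, softened by the amino and thioether donors, and that the ring lying over the cymene would help lower the saddle point. It reasoned that the mesyl group weakened the hydride a little yet made N6-H6 more acidic, and it took these effects as largely offsetting. Because the climb began from a hydrogen-bonded minimum, it expected some of that attraction to be given up, leaving a modest gas-phase value. It read the activated carbonyl as a sign of a fairly early saddle point, with the hydride still far from C1 and only slightly stretched from Ru4.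

Now for the calculation, hydride first. C1-H4 is 1.22 Å at the saddle, and Ru4-H4 is 1.94 Å at the saddle point. On C1-H4 at the transition state the forecaster said 1.65 Å, which is 0.43 Å too long, and the guess for Ru4-H4 at the saddle point, 1.70 Å, proved 0.24 Å too short. Next, the proton: N6-H6 reads 1.15 Å in the transition structure, and O5-H6 is 1.35 Å at the transition state. At the transition state the hydride lies nearer to carbon than to the metal but still bridges both, and the proton is on the move. O5-C1 is 1.33 Å at the saddle point, and Ru4-N6 measures 2.10 Å in the transition structure. The angle Ru4-H4-C1 is 152° at the transition state, and at the transition state the angle N6-H6-O5 comes to 166°. The aromatic ring on C1 faces the ring ligand of Ru4, and the opposite arrangement was not computed. Bond lengths at the start and the end are left out, as too few were checked. The path runs through to the alcohol, and it is less sure that no ion pair, with the hydride alone moved, lies on the way behind a saddle point of its own.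

Energies last. OrbMol v2 aims to copy ωB97M-V/def2-TZVPD, and a small network taught at that level on similar steps corrected its electronic energies. Electronic energies contain no zero-point energy, and a hydrogen moves in this step. Energies are gas-phase electronic energy, counted from the starting form. The step takes a climb of 12.5 kcal/mol to the saddle point. A single arrangement and conformer of the partners was followed, and a lower one is not ruled out. The end lies at 0.3 kcal/mol against the start, which counts as level. The guess for the barrier, 9.0 kcal/mol, turned out 3.5 kcal/mol too low.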